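`Cc1ccc(C(=O)[N:2]=[S@@:9](C)[CH2:8][CH3:4])cc1`

Bonds to sort out: H4-N2 has to form, H4-C4 and C8-S9 have to break, all in `Cc1ccc(C(=O)[N:2]=[S@@:9](C)[CH2:8][CH3:4])cc1>>[CH2:4]=[CH2:8].Cc1ccc(C(=O)[NH:2][S:9]C)cc1`. The step drawn here, read from left to right, is a syn elimination of a sulfilimine over five centres, the nitrogen taking the beta hydrogen, giving an alkene and a sulfenamide.

The left side is one molecule. S9 carries a methyl group, an ethyl group attached through C8, and N2 through a bond drawn double. The drawing gives S9 a defined configuration. N2 has no hydrogen on the left, and its other neighbour is the carbonyl carbon of a para-methylbenzoyl group. In the ethyl group, C8 is the methylene on sulfur, C4 is the methyl end, and H4 is one of the three hydrogens on C4. H4 passes from C4 to N2. C8-S9 breaks, C4-C8 rises to a double bond, and the two carbons leave as ethene. On the right, S9 has two neighbours, the methyl carbon and N2, with the sulfur-nitrogen bond drawn single and no stereo mark on sulfur. N2 now has three neighbours: S9, the former H4 and the carbonyl carbon. No formal charges are drawn on either side.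

The zero of every barrier is the reactant at its lowest located minimum; one level serves throughout, B3LYP-D3(BJ)/def2-SVP, and the energies are electronic; a solvent model enters by single points alone, on the geometries optimised in the gas phase. This step's barrier is 24.7 kcal/mol in the gas phase and 26.6 kcal/mol in a conductor-like polarizable continuum model of toluene, and the shift is +1.9 kcal/mol. Across the 75 steps counted in this class, the shifts centre on a median of +1.7 kcal/mol, with eight of ten inside +0.7 kcal/mol to +2.5 kcal/mol; this step is one of the counted; it lies within that span. Where a further step of this class comes in, add 1.7 kcal/mol to the value in the gas phase, and the result estimates that step's barrier in the conductor-like model of toluene, the margin being 1.0 kcal/mol (so far does the span reach from its median); the margin is as wide as the shift scatters in the class and says nothing of a model's accuracy; with 1.0 kcal/mol of margin on 1.7 kcal/mol, eight cases of ten share the sign of the shift, while its size runs from +0.7 kcal/mol to +2.5 kcal/mol. With this step's own numbers the rule reads 24.7 kcal/mol plus 1.7 kcal/mol, or 26.4 kcal/mol; computed in the conductor-like model of toluene, the barrier is 26.6 kcal/mol, and that leaves 0.2 kcal/mol, inside the margin; with nothing added the gap would be 1.9 kcal/mol. This step's gas-phase barrier is better taken from ωB97M-V/def2-TZVP, which on the same geometries gives 35.5 kcal/mol.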